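In `COC[N:3]=[N+:9]=[N-:7].CS(=O)(=O)/[CH:5]=[CH:8]/C>>COC[N:3]1[N:9]=[N:7][C@@H:8](C)[C@@H:5]1S(C)(=O)=O`, a methoxymethyl group sits on N3, the nitrogen at one end of the azide chain, and N7 at the other end carries nothing at all. N9 stands between them, bonded to those two alone, and the drawing puts a plus charge on N9 and a minus charge on N7. The ether oxygen of the methoxymethyl group lies one carbon away from N3. Across the alkene, C5 bears one hydrogen and a methylsulfonyl group, attached through sulfur, with the two sulfonyl oxygens on that sulfur. C8 bears one hydrogen and a methyl group. So the two ends of the azide differ, one substituted and one bare, and the two alkene carbons differ as well.

The step drawn here, read from left to right, is a 1,3-dipolar cycloaddition of an azide to an alkene.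

Reading the product side of the drawing, the methoxymethyl group and the sulfonyl group stand on neighbouring ring atoms, N3 and C5, and the methyl group stands on C8, next to N7. Two bonds form, N3-C5 and N7-C8. The product holds a five-membered ring of three nitrogens and two carbons. C5-C8 drops to a single bond, and N3-N9 drops to a single bond as well.

Two conventions come in here. Bond orders are Wiberg bond orders in the IAO basis. Unless something else is named, an energy here is an electronic energy at B3LYP-D3(BJ)/def2-SVP in the gas phase and a barrier is counted from the complex of the two partners. The path runs in one stage.

The atoms to watch are N3 and C5 on one side, N7 and C8 on the other. Once 24% of the stretch of the path in which the bonds change lies behind, the electronic energy at B3LYP-D3(BJ)/def2-SVP in the gas phase has come to 13.9 kcal/mol above the complex of the two partners; N3-C5 measures 2.32 Å (bond order 0.13), N7-C8 measures 2.37 Å (0.14).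

Staying with N3, C5, N7 and C8, where does the transition state lie? 51% of the stretch of the path in which the bonds change lies before the transition state, and the two forming bonds have made 39% of their change in bond order at the transition state, on average: by that measure (under 40% early, over 60% late) it is early; where it lies on the way, in per cent of the stretch, is another measure.

How high does the transition state for closing N3-C5 and N7-C8 stand? The calculation has a barrier that comes to 19.2 kcal/mol in electronic energy above the complex of the two partners at B3LYP-D3(BJ)/def2-SVP in the gas phase. Right beside it stands a barrier that comes to 23.5 kcal/mol in electronic energy above the complex of the two partners at ωB97M-V/def2-TZVP//B3LYP-D3(BJ)/def2-SVP in the gas phase.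

Then back to the two new bonds, N3-C5 and N7-C8, on the far side of that transition state. Once 99% of the stretch of the path in which the bonds change lies behind, the electronic energy at B3LYP-D3(BJ)/def2-SVP in the gas phase has come to 9.0 kcal/mol below the complex of the two partners; N3-C5 measures 1.56 Å (bond order 0.93), N7-C8 measures 1.52 Å (0.95).

The path goes on beyond the point at 99% of that stretch: the energy there is still 9.9 kcal/mol above the minimum at the product end of the path. The computed step has a -18.9 kcal/mol reaction energy in electronic energy between the minima at the two ends of the path at B3LYP-D3(BJ)/def2-SVP in the gas phase.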